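`c1coc(/[CH:6]=[CH:5]\[CH2:4][N:2]=[N+:3]=[N-:8])c1`

A furan ring sits on C6 of the reactant, and an azide group sits on the methylene carbon C4, attached through N2. Between them lies a carbon-carbon double bond: C6 is double-bonded to C5, and C5 is joined to C4. The step as drawn is `c1coc(/[CH:6]=[CH:5]\[CH2:4][N:2]=[N+:3]=[N-:8])c1>>c1coc([C@@H:6]([N:8]=[N+:3]=[N-:2])[CH:5]=[CH2:4])c1`. As drawn, from left to right, this step is a [3,3]-sigmatropic shift of an allylic azide (Winstein rearrangement).

The atoms N8, N3, N2, C4, C5 and C6 form one connected chain in the reactant, and N8-C6 forms between the two ends of that chain, while N2-C4 breaks. The azide group is attached through N2 on the left of the drawing and through N8 on the right, so its three nitrogens have turned end for end. N3 stays in the centre and carries the formal positive charge on both sides; the formal negative charge stands on N8 in the reactant and on N2 in the product. C4-C5 rises to a double bond and C5-C6 drops to a single bond, which leaves a terminal vinyl group on C6. In the product C6 bears four different groups: a hydrogen, the furan ring, the azide group and the vinyl group.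

The drawing leaves two matters open: the position of the transition state and the sequence of the bond changes. Unless something else is named, an energy here is an electronic energy at B3LYP-D3(BJ)/def2-SVP in the gas phase, and a barrier is counted from the minimum at the reactant end of the path. The bond orders are of Wiberg's kind, in the IAO basis.

N8 and C6 are the atoms to look at, and with them N2 and C4. In the calculation, at 3% of the stretch of the path in which the bonds change the electronic energy at B3LYP-D3(BJ)/def2-SVP in the gas phase is 10.3 kcal/mol above the minimum at the reactant end of the path, with N8-C6 at 2.66 Å (bond order 0.03), N2-C4 at 1.58 Å (0.85).

Do N2-C4 and N8-C6 change together, or one after the other? Along the path N2-C4 changes before N8-C6. On the computed path, N2-C4 is half changed at 32% of the stretch of the path in which the bonds change, and N8-C6 is half changed at 65% of that stretch. Along the path the bonds change in one stage.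

Where does the transition state lie? The transition state lies at 51% of the stretch of the path in which the bonds change. Which of the two bonds has come further there? N2-C4 is further along than N8-C6 at the transition state. How much of their change have the two bonds made at that point? The two forming and breaking bonds have made 53% of their change in bond order at the transition state, on average: by that measure (under 40% early, over 60% late) it is central; where it lies on the way, in per cent of the stretch, is another measure.

How high is the saddle point? The calculation gives a barrier of 26.6 kcal/mol in electronic energy above the minimum at the reactant end of the path at B3LYP-D3(BJ)/def2-SVP in the gas phase. Beside it stands a barrier of 29.3 kcal/mol in electronic energy above the minimum at the reactant end of the path at ωB97M-V/def2-TZVP//B3LYP-D3(BJ)/def2-SVP in the gas phase.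

The same two bonds, N8-C6 and N2-C4, are the ones to read on the product side of the saddle point. The computed path has this entry for them: at 75% of the stretch of the path in which the bonds change the electronic energy at B3LYP-D3(BJ)/def2-SVP in the gas phase is 22.4 kcal/mol above the minimum at the reactant end of the path, with N8-C6 at 1.83 Å (bond order 0.60), N2-C4 at 2.56 Å (0.10). As computed, at 75% of that stretch the path is not yet at its end: the energy there lies 14.9 kcal/mol above the minimum at the product end of the path. The step carries a reaction energy of 7.5 kcal/mol in electronic energy between the minima at the two ends of the path at B3LYP-D3(BJ)/def2-SVP in the gas phase.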